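Two alkenes meet the same partner, the carbonyl oxide `[CH2:3]=[O+:5][O-:4]`. The alkene of the formyl member is `C[C:6](C)=[CH:9]C=O`, and that of the acetoxy member is `CC(=O)O[CH:9]=[C:6](C)C`. Each alkene carries two methyl groups on C6 and one hydrogen on C9. The group that varies sits directly on C9, an atom that gains a bond: a formyl group joined through its carbon, or an acetoxy group joined through an oxygen. C6 keeps the same two methyl groups in both members. The reactions as drawn are `[CH2:3]=[O+:5][O-:4].C[C:6](C)=[CH:9]C=O>>C[C:6]1(C)[O:4][O:5][CH2:3][C@@H:9]1C=O` and `[CH2:3]=[O+:5][O-:4].CC(=O)O[CH:9]=[C:6](C)C>>CC(=O)O[C@@H:9]1[CH2:3][O:5][O:4][C:6]1(C)C`. Two bonds form, C3-C9 and O4-C6. Each product is a five-membered ring that holds two adjacent oxygen atoms.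

From the structures one would expect O4 to act as the nucleophilic end of the carbonyl oxide and C3 as its electrophilic end. The forecaster reasoned that C6 would be the electrophilic site of the enal. O4 on C6 and C3 on C9 would then be a matched polarization. The forecaster argued that the enol ester would carry its nucleophilic carbon at C6. That would put O4 onto a nucleophilic carbon and C3 onto the oxygen-bearing C9, a polarity mismatch. The penalty for this mismatch should be moderate. The forecaster concluded that the formyl member would have the lower barrier and guessed the size of the gap.

What follows is electronic energy at ωB97M-V/def2-TZVP on geometries from B3LYP-D3(BJ)/def2-SVP in the gas phase wherever nothing else is named, with each barrier counted from the separated molecules. As to the order of the two members, the blind forecast that the formyl member would have the lower barrier holds: the barrier in electronic energy above the separated molecules at ωB97M-V/def2-TZVP//B3LYP-D3(BJ)/def2-SVP in the gas phase for the acetoxy member, -4.6 kcal/mol, is higher than that for the formyl member, -6.9 kcal/mol. In the calculation, the barrier in electronic energy above the separated molecules at ωB97M-V/def2-TZVP//B3LYP-D3(BJ)/def2-SVP in the gas phase of the acetoxy member lies 2.3 kcal/mol above that of the formyl member. The blind forecast of 3.0 kcal/mol for the gap by which the formyl member would lie below the other, both barriers taken in electronic energy above the separated molecules at ωB97M-V/def2-TZVP//B3LYP-D3(BJ)/def2-SVP in the gas phase, came out 0.7 kcal/mol too large, which counts as a hit.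

The next question concerns the bond that ends on the atom bearing the varied group, C3-C9. By bond order is meant the Wiberg bond order in the IAO basis, at B3LYP-D3(BJ)/def2-SVP. At the saddle points, C3-C9 at the transition state of the formyl member, 2.54 Å, is longer than that bond at the transition state of the acetoxy member, 2.37 Å, and the share of its change in bond order that C3-C9 has made at the transition state of the acetoxy member, 23%, is larger than that at the transition state of the formyl member, 14%. The other new bond ends on C6, the atom with the two methyl groups. For this bond, O4-C6 at the transition state of the formyl member, 2.40 Å, is shorter than that bond at the transition state of the acetoxy member, 2.44 Å, and the share of its change in bond order that O4-C6 has made at the transition state of the formyl member, 15%, and that at the transition state of the acetoxy member, 17%, are about the same. Within the formyl member the two bonds compare directly: at the transition state of the formyl member, O4-C6 and C3-C9 are about equally far along. On the position of the saddle point along the path, the transition state is early in both members. The step ends in the ring, and there the reaction energy in electronic energy between the separate, relaxed molecules of the two sides at ωB97M-V/def2-TZVP//B3LYP-D3(BJ)/def2-SVP in the gas phase for the acetoxy member, -74.0 kcal/mol, is lower than that for the formyl member, -69.8 kcal/mol.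

Does the barrier go along with the C3-C9 distance at the transition state in this pair?

In this pair the lower barrier in electronic energy above the separated molecules at ωB97M-V/def2-TZVP//B3LYP-D3(BJ)/def2-SVP in the gas phase goes with the longer C3-C9 distance at the transition state.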